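`C[C@@H:7]1[S:2][CH:9]=[C:5]1C(=O)C(F)(F)F>>C/[CH:7]=[C:5](\C(=O)C(F)(F)F)[CH:9]=[S:2]`

`COc1ccc([C:5]2=[CH:9][S:2][C@@H:7]2C)cc1>>COc1ccc(/[C:5]([CH:9]=[S:2])=[CH:7]\C)cc1`

Taken from left to right as drawn, each of the two reactions is a four-electron ring opening of a 2H-thiete.

Both the trifluoroacetyl member and the 4-methoxyphenyl member have on the left-hand side a four-membered ring of three carbons and one sulfur, with a methyl group on one of the carbons. In that ring, S2 is bonded to C9, C9 to C5 by a double bond, C5 to C7, and C7, the carbon with the methyl group, back to S2. The right-hand side of each is an open chain in place of that ring. The bond S2-C7 is gone. S2-C9 rises to a double bond and C5-C7 rises to a double bond, while C9-C5 drops to a single bond.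

The one group that is changed stands on C5, on both sides, and C5 is itself an atom whose bonds change. C9 and C7 are its neighbours in the ring and in the chain. In the trifluoroacetyl member, the group is a carbonyl carrying a trifluoromethyl group, bonded to C5 through the carbonyl carbon. In the 4-methoxyphenyl member, it is a benzene ring bonded to C5 through one ring carbon, with a methoxy group at the para position of that ring.

For both members the reaction energy is taken between the reactant and the product, each at its lowest located minimum, right-hand side less left-hand side; lower means further towards the negative; at 1.0 kcal/mol or less apart, two reaction energies are too close to call; the four reaction energies are computed at B3LYP-D3(BJ)/def2-SVP for the gas phase; neither kind of energy has structures of its own: structures and harmonic frequencies are those of B3LYP-D3(BJ)/def2-SVP; the zero-point-corrected energy of a molecule is its electronic energy together with what its harmonic vibrations hold at absolute zero. The reaction energies in electronic energy are 2.0 kcal/mol (the trifluoroacetyl member) and -4.3 kcal/mol (the 4-methoxyphenyl member); the difference comes to 6.3 kcal/mol, and the lower value belongs to the 4-methoxyphenyl member. Taken in the zero-point-corrected energy, the reaction energy is 1.4 kcal/mol in the trifluoroacetyl member's case and -4.8 kcal/mol in the 4-methoxyphenyl member's; the 4-methoxyphenyl member's reaction energy is the lower of the two, by 6.2 kcal/mol. Subtracting the trifluoroacetyl member's reaction energy from the 4-methoxyphenyl member's gives the energy of a formal exchange: the 4-methoxyphenyl member's reaction forwards, the trifluoroacetyl member's backwards. The step from electronic energy to the zero-point-corrected energy changes the reaction energy of the trifluoroacetyl member by -0.6 kcal/mol and that of the 4-methoxyphenyl member by -0.5 kcal/mol; the difference reads -6.3 kcal/mol in electronic energy and -6.2 kcal/mol in the zero-point-corrected energy and so changes by 0.1 kcal/mol. In this class, where 87 pairs of 82 reactions are counted, by size, reaction energies shift by 0.1 kcal/mol in the median and differences change by 0.1 kcal/mol; eight in ten differences change by no more than 0.3 kcal/mol; for the 64 pairs that can be ranked in electronic energy, the ranking in the zero-point-corrected energy is the same in 64, reversed in none and too close to call in none; the pairs counted for the class include this pair. For one more pair from the class, take the difference in the zero-point-corrected energy to be its value in electronic energy: within 0.3 kcal/mol of that value eight times out of ten; of the 64 ranked pairs the ranking survives in 64; here the difference is no steadier than a single reaction energy, whose median shift is 0.1 kcal/mol against 0.1 kcal/mol; the accuracy of the harmonic treatment is not what these counts test. Carried over unchanged, this pair's difference would be off by 0.1 kcal/mol, within the 0.3 kcal/mol allowed; in electronic energy as in the zero-point-corrected energy, the lower reaction energy belongs to the 4-methoxyphenyl member.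

How often such an estimate holds was counted on some computed cases of the class; for further cases it may hold less often.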